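The drawn structures are those of `c1nc(ccc1/[CH:8]=[CH:7]/C(Nc1ccc2OCCOc2c1)=O)C(C)(C)C.o1[cH:4][cH:9][cH:6][cH:5]1>>CC(C)(C)c1ccc([C@@H:8]2[C@@H:7](C(Nc3cc4OCCOc4cc3)=O)[C@@H:5]3O[C@H:4]2[CH:9]=[CH:6]3)cn1`. The substrate `CC(C)(c1ccc(cn1)/[CH:8]=[CH:7]/C(=O)Nc1ccc2c(OCCO2)c1)C` holds an alkene, C8-C7, with a pyridine ring bearing a tert-butyl group on C8 and an amide carbonyl on C7. The amide nitrogen carries an aryl ring fused to a ring with two oxygen atoms. The furan `[cH:6]1[cH:9][cH:4]o[cH:5]1` is a five-membered ring of one oxygen and four carbons. C4 and C5 are the two carbons bonded to oxygen, and the ring runs on through C9 and C6 between them. Two bonds form, C8-C4 and C7-C5. The product `[CH:6]1[C@H:5]2O[C@H:4]([C@H:8](c3cnc(C(C)(C)C)cc3)[C@H:7]2C(Nc2ccc3OCCOc3c2)=O)[CH:9]=1` contains a six-membered carbon ring bridged by the oxygen atom. C8-C7 turns into a single bond, C4-C9 and C6-C5 drop to single bonds, and C9-C6 becomes a double bond. The drawing shows a Diels-Alder reaction.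

The forecaster saw the structures, the bonds that change, the method and what was asked, but no number. The forecaster reasoned that furan would be a poor diene, since it would have to give up the stabilisation of its ring. The forecaster judged that the alkene would be only modestly activated, since a secondary amide with an electron-rich aryl ring on its nitrogen should be a weak acceptor. The forecaster argued that conjugation with the pyridine ring would be partly lost, and it thought that these factors would all raise the barrier. The forecaster reasoned that the electron-poor pyridine ring would add a little acceptor character, and it assumed that the large flat groups would gain attractive contact with the furan in the gas phase. From this balance the forecaster inferred a value for the barrier. The forecaster reasoned that the amide carbonyl would polarise the alkene, with C8 as the electrophilic end. It reasoned that the nucleophilic alpha carbon C4 of furan should attack C8 first, and it expected C8-C4 to be the shorter forming bond. It thought that negative charge developing at C7 would be stabilised by the neighbouring amide. The forecaster assumed that the pyridine ring on C8 could oppose this somewhat, so it expected only a modest difference between the two forming bonds.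

Both geometries and energies were taken from OrbMol v2, which is a neural network potential. The potential approximates ωB97M-V/def2-TZVPD. Energies and geometries both carry a correction from a small network taught on similar steps at the potential's target DFT level. Barriers are counted from the separate molecules, in gas-phase electronic energy. For the step as drawn the calculation finds a 20.1 kcal/mol barrier. The blind forecast of 23.0 kcal/mol for the barrier came out 2.9 kcal/mol too high. The product side comes with an energy of reaction of -10.2 kcal/mol between the separated, relaxed molecules of the two sides. The path began from one initial conformer.

Charges and Wiberg bond orders are from GFN2-xTB. The two forming bonds show a C8-C4 bond order of 0.41 at the saddle and a C7-C5 bond order of 0.35. The bond between the alkene carbons shows a C8-C7 bond order of 1.38. The ring bonds of the furan show a C4-C9 bond order of 1.29, a C9-C6 bond order of 1.57 and a C6-C5 bond order of 1.30. As for the two partners, the substrate has taken up electron density at the transition state, and the furan has given up electron density at the saddle point.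

The two new bonds appear with C8-C4 measuring 1.56 Å at the product end of the path and C7-C5 measuring 1.57 Å at the product end of the path. Next comes C8-C4 measuring 2.04 Å at the transition state. The guess of 2.12 Å for C8-C4 was 0.08 Å too long. The other forming bond shows up as C7-C5 measuring 2.16 Å at the saddle. The guess of 2.32 Å for C7-C5 ended up 0.16 Å too long. The carbonyl group on the alkene lies under the diene (endo), and the other approach is not told here.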